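`c1[cH:7][c:4](sc1C(F)(F)F)[C:6](=[O:1])[NH:2][c:3]1nc2c(Cl)cccc2s1`

Flanking the moving part are two groups on each side: C6 carries O1 and the thiophene ring through C4, and N2 carries H2 and the benzothiazole ring through C3. Here is the molecule:

`c1[cH:7][c:4](sc1C(F)(F)F)[C:6](=[O:1])[NH:2][c:3]1nc2c(Cl)cccc2s1`

The bond to watch is C6-N2. The motion is a rotation about the carbon-nitrogen bond of an N-aryl amide. Further out, the thiophene ring bears a trifluoromethyl group, and the benzene ring of the benzothiazole bears a chlorine. The neural network potential OrbMol v2 produced energies and geometries.

The forecaster had the drawing, the type of step and a note on the start, and no number. It read the start as the usual trans secondary amide, held planar and helped by a contact between O1 and the ring sulfur of the benzothiazole, with the chlorine too remote to matter. It reasoned that the end form gave up that contact, pushed the bicyclic ring against the thiophene and had to twist, though a possible attraction between the thiophene sulfur and the ring nitrogen might repay part of the cost, and it placed the end above the start on those grounds. For the barrier it asked how much double-bond character C6-N2 carried. It noted that N2 shared its lone pair with the strongly accepting C3 and that the thiophene fed the carbonyl, if less well with the trifluoromethyl group attached, and it judged that both effects put the barrier below that of a simple alkyl amide, with the lost contact adding a little back. At the saddle point it pictured the lone pair out of overlap with the carbonyl, the axis stretching toward a single bond and stopping just short of one, given the unsaturated carbons on either side.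

Now the calculation, energies first. The scale is gas-phase electronic energy, from the first minimum, unless noted. The step demands a climb of 14.7 kcal/mol in electronic energy to the saddle point. A single starting conformer underlies the barrier. Adding the thermal terms gives 14.3 kcal/mol as the free energy of activation at 298 K and one atmosphere (low modes treated after Grimme). On the barrier in electronic energy the forecaster offered 15.0 kcal/mol, which is 0.3 kcal/mol too high. The end lies 6.6 kcal/mol above the start in electronic energy, and the free energy of the step at 298 K comes to 6.2 kcal/mol. That leaves a barrier of 8.1 kcal/mol in electronic energy for the way back. On end minus start in electronic energy the forecaster said 5.5 kcal/mol, which is 1.1 kcal/mol too low.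

Next, the geometry, starting with the torsions. At the outset C3 stands on the side of O1, and at the finish H2 does. At the top the torsion angle O1-C6-N2-H2 comes to 71°; it is about 180° at the outset and about 10° at the finish. The dihedral angle O1-C6-N2-C3 is about 0° at the outset, -63° at the top and about -145° at the finish. At the top C3 and H2 straddle the carbonyl plane and lean toward O1.

Then the axis itself and the atoms around it. At the outset C6-N2 is 1.37 Å, at the top 1.45 Å, at the finish 1.39 Å. The forecast of 1.44 Å for the axis at the transition state turned out 0.01 Å too short. The sum of the three bond angles at N2 reads about 345° at the top, against 360° at the outset and 356° at the finish. Just one of the two ways over the top was computed. C6-O1 goes from 1.22 Å through 1.20 Å at the top to 1.21 Å. At the top C6-C4 stands at 1.46 Å; it is 1.48 Å at the outset and 1.48 Å at the finish. At the top the departure from flat about C6-C4 comes to about 0°; it is about 10° at the outset and about 45° at the finish. C6-C4 turns as well on the way. One last note on where all these numbers come from. OrbMol v2 mimics ωB97M-V/def2-TZVPD.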